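Begin with what sits on the reacting atoms in `Cl[C:2]#[N+:9][N-:5]c1ccccc1.CC[C:6]#[CH:3]>>CC[c:6]1[n:5](-c2ccccc2)[n:9][c:2](Cl)[cH:3]1`. The dipole carbon C2 carries a chlorine, the nitrogen N5 carries a phenyl ring, and N9 stands between them. The alkyne has a bare hydrogen on C3 and an ethyl group on C6. Two new bonds form, C2-C3 and N5-C6, and the product holds a ring of five atoms.

What is changed in the second reaction? In `Cl[C:2]#[N+:9][N-:5]c1ccccc1.OC[C:6]#[CH:3]>>OC[c:6]1[n:5](-c2ccccc2)[n:9][c:2](Cl)[cH:3]1`, C6 carries a hydroxymethyl group in place of the ethyl group. The varied group stands directly on an atom of the new bond N5-C6.

What should that change do to the barrier? The forecaster reasoned that the ethyl group would raise the alkyne's frontier orbitals a little and that the oxygen of the hydroxymethyl group would pull them down. It reasoned that the dipole's highest occupied orbital would mainly engage the alkyne's lowest empty orbital and that a lower empty orbital should speed the reaction. It also expected the hydroxyl hydrogen to turn toward N5 or the phenyl ring in the transition state, in a weak contact that the separated molecules would lack. The forecaster concluded that the hydroxymethyl member would have the lower barrier, and it guessed the size of the gap between the two members.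

Unless something else is named, barriers are counted from the separated molecules and given in electronic energy, in the gas phase, at ωB97M-V/def2-TZVP//B3LYP-D3(BJ)/def2-SVP. The blind forecast that the hydroxymethyl member would have the lower barrier holds: the barrier in electronic energy above the separated molecules at ωB97M-V/def2-TZVP//B3LYP-D3(BJ)/def2-SVP in the gas phase for the hydroxymethyl member, 1.0 kcal/mol, is lower than that for the ethyl member, 4.8 kcal/mol. As to the size of that gap, the blind forecast of 1.5 kcal/mol for the gap by which the hydroxymethyl member would lie below the other, both barriers taken in electronic energy above the separated molecules at ωB97M-V/def2-TZVP//B3LYP-D3(BJ)/def2-SVP in the gas phase, came out 2.3 kcal/mol too small. Set side by side, the barrier in electronic energy above the separated molecules at ωB97M-V/def2-TZVP//B3LYP-D3(BJ)/def2-SVP in the gas phase of the ethyl member lies 3.8 kcal/mol above that of the hydroxymethyl member.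

How far along is each transition state? By bond order is meant the Wiberg bond order in the IAO basis, at B3LYP-D3(BJ)/def2-SVP. In the calculation, the transition state is early in both members.

Which bonds come next? The group stands on C6, and the bond to ask about is N5-C6, then C2-C3 at the carbon that bears the hydrogen. For these two, the two members are about the same in the mean share of their change in bond order that the two forming bonds have made, the share of its change in bond order that C2-C3 has made and the share of its change in bond order that N5-C6 has made, all at the transition state.

How evenly do the two forming bonds change? Here the calculation separates the members: the synchronicity at the transition state of the ethyl member, 0.79, is larger than that at the transition state of the hydroxymethyl member, 0.70.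

Where does the step end? For the product side, the reaction energy in electronic energy between the separate, relaxed molecules of the two sides at ωB97M-V/def2-TZVP//B3LYP-D3(BJ)/def2-SVP in the gas phase for the hydroxymethyl member, -118.6 kcal/mol, is lower than that for the ethyl member, -115.9 kcal/mol.

And the barriers at the level of the geometries? The barrier in electronic energy above the separated molecules at B3LYP-D3(BJ)/def2-SVP in the gas phase for the hydroxymethyl member, -6.6 kcal/mol, is lower than that for the ethyl member, 0.8 kcal/mol.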